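`C/[CH:5]=[CH:8]/[CH:2]=[CH:3]/C=O.FC(F)[CH:1]=[O:7]`

Six atoms make up the ring in which the bonds change at the saddle point, C3, C2, C8, C5, O7 and C1, and the reaction as drawn is `C/[CH:5]=[CH:8]/[CH:2]=[CH:3]/C=O.FC(F)[CH:1]=[O:7]>>C[C@H:5]1[CH:8]=[CH:2][C@@H:3](C=O)[C@H:1](C(F)F)[O:7]1`.

As drawn, from left to right, this step is a hetero-Diels-Alder reaction of a diene with a heterodienophile.

Reading the two sides, C3 carries the formyl group, C5 the methyl group and C1 the difluoromethyl group. C3-C1 forms and C5-O7 forms. C2-C8 rises to a double bond, while C3-C2, C8-C5 and C1-O7 each drop to a single bond. The transition state is exo, with the formyl group on C3 s-cis to the reacting C3-C2 double bond.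

The saddle point and the minima on both sides were optimised at B3LYP-D3(BJ)/def2-SVP, and every other level here is a single point on those geometries. How high is the barrier at the geometry's own level? What does each of the other levels give? How far does each one stand from the geometry's own level?

The level is B3LYP-D3(BJ)/def2-SVP in the gas phase, the energies are given in electronic energy and a barrier is counted from the separated molecules, unless something else is named. For the geometry's own level, the calculation has a barrier of 11.6 kcal/mol in electronic energy above the separated molecules at B3LYP-D3(BJ)/def2-SVP in the gas phase.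

Now the single points, one level after another. The first of them comes out as a barrier of 20.3 kcal/mol in electronic energy above the separated molecules at B3LYP/6-31G(d)//B3LYP-D3(BJ)/def2-SVP in the gas phase. The second, in the same basis set, stands at a barrier of 11.4 kcal/mol in electronic energy above the separated molecules at B3LYP-D3(BJ)/6-31G(d)//B3LYP-D3(BJ)/def2-SVP in the gas phase. The third single point has a barrier of 18.2 kcal/mol in electronic energy above the separated molecules at B3LYP-D3(BJ)/def2-TZVP//B3LYP-D3(BJ)/def2-SVP in the gas phase. With the fourth there is a barrier of 16.2 kcal/mol in electronic energy above the separated molecules at M06-2X/6-311+G(d,p)//B3LYP-D3(BJ)/def2-SVP in the gas phase. The fifth closes the series with a barrier of 15.5 kcal/mol in electronic energy above the separated molecules at PBE0-D3(BJ)/def2-TZVP//B3LYP-D3(BJ)/def2-SVP in the gas phase.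

What separates the two sides of the step in energy? The geometry's own level assigns a -25.8 kcal/mol reaction energy in electronic energy between the separate, relaxed molecules of the two sides at B3LYP-D3(BJ)/def2-SVP in the gas phase. The first single point has a -16.9 kcal/mol reaction energy in electronic energy between the separate, relaxed molecules of the two sides at B3LYP/6-31G(d)//B3LYP-D3(BJ)/def2-SVP in the gas phase. The second brings a -25.1 kcal/mol reaction energy in electronic energy between the separate, relaxed molecules of the two sides at B3LYP-D3(BJ)/6-31G(d)//B3LYP-D3(BJ)/def2-SVP in the gas phase. For the third, the step carries a -16.9 kcal/mol reaction energy in electronic energy between the separate, relaxed molecules of the two sides at B3LYP-D3(BJ)/def2-TZVP//B3LYP-D3(BJ)/def2-SVP in the gas phase. The fourth stands at a -28.9 kcal/mol reaction energy in electronic energy between the separate, relaxed molecules of the two sides at M06-2X/6-311+G(d,p)//B3LYP-D3(BJ)/def2-SVP in the gas phase. The fifth comes to a -26.9 kcal/mol reaction energy in electronic energy between the separate, relaxed molecules of the two sides at PBE0-D3(BJ)/def2-TZVP//B3LYP-D3(BJ)/def2-SVP in the gas phase.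

That leaves the barriers set against the geometry's own level, in the same sequence. For the first single point, from B3LYP-D3(BJ)/def2-SVP to B3LYP/6-31G(d)//B3LYP-D3(BJ)/def2-SVP the barrier, counted from the separated molecules, rises by 8.7 kcal/mol; both barriers are in electronic energy in the gas phase. For the second, from B3LYP-D3(BJ)/def2-SVP to B3LYP-D3(BJ)/6-31G(d)//B3LYP-D3(BJ)/def2-SVP the barrier, counted from the separated molecules, moves by 0.2 kcal/mol: the two values count as about the same; both barriers are in electronic energy in the gas phase. For the third, from B3LYP-D3(BJ)/def2-SVP to B3LYP-D3(BJ)/def2-TZVP//B3LYP-D3(BJ)/def2-SVP the barrier, counted from the separated molecules, rises by 6.6 kcal/mol; both barriers are in electronic energy in the gas phase. For the fourth, from B3LYP-D3(BJ)/def2-SVP to M06-2X/6-311+G(d,p)//B3LYP-D3(BJ)/def2-SVP the barrier, counted from the separated molecules, rises by 4.6 kcal/mol; both barriers are in electronic energy in the gas phase. For the fifth, from B3LYP-D3(BJ)/def2-SVP to PBE0-D3(BJ)/def2-TZVP//B3LYP-D3(BJ)/def2-SVP the barrier, counted from the separated molecules, rises by 3.9 kcal/mol; both barriers are in electronic energy in the gas phase.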